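`C[C:8]#[N+:9][CH-:5][C:6](C1OCCO1)=[CH2:4]`

The bond to make is C8-C4, and the drawing marks none to break outright. Here is the whole step: `C[C:8]#[N+:9][CH-:5][C:6](C1OCCO1)=[CH2:4]>>C[C:8]1=[N:9][CH:5]=[C:6](C2OCCO2)[CH2:4]1`. The step drawn here, read from left to right, is a 1,5-electrocyclisation of a C-vinyl nitrile ylide.

Read along the chain on the left. C8 carries a methyl group and is drawn triple to N9. N9 is joined to C5, C5 to C6, and C6 is double to the methylene end, C4. C6 also holds the ring with the two oxygens, which takes no part in the bond changes as drawn. Joining C8 to C4 closes a new ring, and the product is a five-membered ring. The other bonds have to shift to suit. C6-C4 drops to a single bond, C5-C6 rises to a double bond, and C8-N9 goes from triple to double. C5-N9 is drawn single on both sides.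

How close do C8 and C4 come at the top of the climb? The optimised structure has C8-C4 at 2.44 Å at the transition state, and the new bond ends with C8-C4 at 1.51 Å at the product end of the path.

Bond orders tell how much of each bond exists at that point, and the bond orders are of Wiberg's kind, in the IAO basis and the charges are IAO charges, at B3LYP-D3(BJ)/def2-SVP. The new link shows a bond order of 0.32 for C8-C4 at the transition state, and C8-C4 stands at 26% of its change in bond order. What about the bonds that have to shift? The carbon chain shows a bond order of 1.33 for C5-C6 and a bond order of 1.54 for C6-C4. On the nitrogen side, the calculation has a bond order of 1.94 for C8-N9 and a bond order of 1.38 for C5-N9. This is an early transition state, and along the path the bonds change in one stage.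

Does charge pass between C8 and C4 as they close in? The path opens with C8 with a charge of -0.02 e at the reactant end of the path and C4 with a charge of -0.32 e. Next comes C8 with a charge of 0.05 e at the transition state and C4 with a charge of -0.34 e.

How high is the climb, and where does the step end? Energies are given in electronic energy at ωB97M-V/def2-TZVP//B3LYP-D3(BJ)/def2-SVP in the gas phase, unless something else is named, and a barrier is counted from the minimum at the reactant end of the path. The calculation puts the step at a 10.2 kcal/mol barrier in electronic energy above the minimum at the reactant end of the path at ωB97M-V/def2-TZVP//B3LYP-D3(BJ)/def2-SVP in the gas phase. The computed step closes with a -50.8 kcal/mol reaction energy in electronic energy between the minima at the two ends of the path at ωB97M-V/def2-TZVP//B3LYP-D3(BJ)/def2-SVP in the gas phase.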